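In `C[O:8][C@@:1]1(C[N+](=O)[O-])[N:6]=[N:2]1`, C1 carries two groups outside its ring: a methoxy group, attached through O8, and a nitromethyl group, attached through its methylene carbon. C1, N6 and N2 make up a three-membered ring, in which the two nitrogens are joined by a double bond. The reaction as drawn is `C[O:8][C@@:1]1(C[N+](=O)[O-])[N:6]=[N:2]1>>C[O:8][C:1]C[N+](=O)[O-].[N:6]#[N:2]`. As drawn, from left to right, this step is a loss of dinitrogen from a diazirine to a carbene.

C1 bears no hydrogen: its four bonds run to O8, the methylene carbon, N6 and N2. N6 and N2 carry no substituent, each being bonded to C1 and to the other nitrogen alone. The nitro group stands one carbon away from C1, on the methylene carbon. Its nitrogen has a formal positive charge and one of its oxygens a formal negative charge, so the molecule is neutral overall, and the ring atoms and O8 carry no formal charge. A methyl group completes the methoxy group on O8.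

Two bonds break, C1-N6 and C1-N2, and these are the two ring bonds at C1, so the ring opens at that carbon. No bond forms between atoms that are separate as drawn, and no hydrogen changes its place. The third ring bond, N6-N2, is drawn as a triple bond in the departing `N#N`. In `C[O:8][C:1]C[N+](=O)[O-]`, C1 is left with two bonds, to O8 and the methylene carbon, and with no formal charge.

The geometries come from B3LYP-D3(BJ)/def2-SVP; the barriers, electronic energies in the gas phase, count from the reactant at its lowest located minimum. This step's barrier is 26.1 kcal/mol at B3LYP-D3(BJ)/def2-SVP and 22.6 kcal/mol at B3LYP-D3(BJ)/def2-TZVP: it moves by -3.5 kcal/mol. That move has a median of -4.4 kcal/mol in its class (56 steps computed alike) and runs from -5.3 kcal/mol to -3.3 kcal/mol in eight of ten: this step lies inside that span. What to allow for on a next step of this class computed alike: 1.1 kcal/mol around the barrier at B3LYP-D3(BJ)/def2-SVP with the class's median added, as in eight of ten or more of these steps. For this step too the sum came within the allowance: 21.7 kcal/mol, 0.9 kcal/mol from its barrier at B3LYP-D3(BJ)/def2-TZVP; with nothing added the two barriers lie 3.5 kcal/mol apart; this step is one of the 56 steps counted.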